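Let us put the step on the board: `N#Cc1cccc([N:8]=[N+:6]=[N-:4])c1.CS(=O)(=O)/[CH:1]=[CH:3]/C>>CS(=O)(=O)[C@@H:1]1[N:4]=[N:6][N:8](c2cccc(C#N)c2)[C@H:3]1C`. On the azide, N8 carries the aryl ring with its cyano group, N6 is the central nitrogen and N4 is the terminal one. On the alkene, C1 carries the methylsulfonyl group and C3 carries a methyl group. Two bonds form, N8-C3 and N4-C1. C3-C1 drops to a single bond, and N8-N6 drops to a single bond. The product holds a ring of five atoms, three nitrogens and two carbons.

The step drawn here, read from left to right, is a 1,3-dipolar cycloaddition of an azide to an alkene.

How high is the saddle point on the way to that ring? And when we say "the barrier", which number do we mean: does it stay put as we move from one kind of energy to the next, and how far does it move at each stage?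

Let us fix our convention: energies are given in electronic energy at ωB97M-V/def2-TZVP//B3LYP-D3(BJ)/def2-SVP in the gas phase and a barrier is counted from the separated molecules, unless something else is named. Counted that way, the calculation finds a barrier of 17.0 kcal/mol in electronic energy above the separated molecules at ωB97M-V/def2-TZVP//B3LYP-D3(BJ)/def2-SVP in the gas phase. That is our starting point, the bare electronic energy.

Zero-point energy comes onto the board next, and with it we write a barrier of 18.1 kcal/mol in electronic energy with zero-point energy above the separated molecules at ωB97M-V/def2-TZVP//B3LYP-D3(BJ)/def2-SVP in the gas phase. For enthalpy we have a barrier of 17.6 kcal/mol in enthalpy above the separated molecules at ωB97M-V/def2-TZVP//B3LYP-D3(BJ)/def2-SVP in the gas phase. At B3LYP-D3(BJ)/def2-SVP in the gas phase, enthalpy in place of electronic energy moves the barrier, counted from the separated molecules, by 0.6 kcal/mol: the two values count as about the same.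

Now to free energy. The free energy of activation is the difference in Gibbs free energy between the saddle point and the separated molecules, at a stated temperature and standard state. In the harmonic treatment, our saddle point stands at a barrier of 31.4 kcal/mol in free energy (harmonic, 1 atm) above the separated molecules at ωB97M-V/def2-TZVP//B3LYP-D3(BJ)/def2-SVP in the gas phase. We can also read this step as a shift from the electronic energy: at B3LYP-D3(BJ)/def2-SVP in the gas phase, free energy (harmonic, 1 atm) in place of electronic energy raises the barrier, counted from the separated molecules, by 14.4 kcal/mol.

The low modes are the next thing we change on the board. With the treatment after Grimme, the calculation has a barrier of 32.6 kcal/mol in free energy (low modes after Grimme, 1 atm) above the separated molecules at ωB97M-V/def2-TZVP//B3LYP-D3(BJ)/def2-SVP in the gas phase. The standard state comes last. Carrying the harmonic free energy over to it, we write a barrier of 29.5 kcal/mol in free energy (harmonic, 1 M) above the separated molecules at ωB97M-V/def2-TZVP//B3LYP-D3(BJ)/def2-SVP in the gas phase. The treatment after Grimme, taken to the same standard state, gives a barrier of 30.7 kcal/mol in free energy (low modes after Grimme, 1 M) above the separated molecules at ωB97M-V/def2-TZVP//B3LYP-D3(BJ)/def2-SVP in the gas phase.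

Where does the step lead once the ring is closed? The path shows a reaction energy that comes to -21.2 kcal/mol in electronic energy between the minima at the two ends of the path at B3LYP-D3(BJ)/def2-SVP in the gas phase. The step ends with a reaction energy that comes to -24.9 kcal/mol in electronic energy between the minima at the two ends of the path at ωB97M-V/def2-TZVP//B3LYP-D3(BJ)/def2-SVP in the gas phase.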